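Look at the ring as it is drawn, `C[c:8]1[n:3][c:9](N)[c:5](N)[n:4]1N`, and read the substituents off one atom at a time. It is a five-membered ring holding two nitrogens, N3 and N4. C8 sits between them and carries a methyl group. N4 carries an amino group of its own. C5 and C9 are neighbours in the ring, and each carries an amino group. What does the step do to this ring? The product is `C[C:8]1=[N:3][C:9]1(N)/[C:5](N)=[N:4]/N`. N4-C8 breaks and C9-C8 forms. You are left with a three-membered ring of C8, N3 and C9. C5 and N4 now hang outside it as a side chain on C9, and N4-C5 rises to a double bond. The reacting atoms make a ring of four atoms at the transition state.

What would you say from the structures alone? A forecaster who saw no number tried. The forecaster reasoned that a delocalised five-membered ring would be given up for a small ring, and that the amino groups would give back next to nothing. It reasoned that the methyl group would help C8 only mildly as its bond to N4 lengthens. The cost should therefore be very large. The forecaster judged the product to be much above the reactant, so the transition state was expected to sit toward the product side. On the sequence, the forecaster argued that the bond to N4 would have to stretch a good deal before C8 could swing over to C9. It pictured an open region in between, with the closure expected beyond the saddle, so that the path would run in two stages.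

Now walk the path. Two conventions come with us: barriers are counted from the minimum at the reactant end of the path; unless something else is named they are given in electronic energy, in the gas phase, at B3LYP-D3(BJ)/def2-SVP, and by bond order is meant the Wiberg bond order in the IAO basis.

Stop at a point in the middle of the stretch and look at both bonds of C8. There, 48% into the stretch of the path in which the bonds change, the electronic energy at B3LYP-D3(BJ)/def2-SVP in the gas phase stands at 77.3 kcal/mol above the minimum at the reactant end of the path; C9-C8 is 2.09 Å long (bond order 0.13), N4-C8 is 2.08 Å long (0.49). Which of the two bonds moves when? The blind forecast that N4-C8 would change before C9-C8 along the path holds: along the path N4-C8 changes before C9-C8.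

How high is the top? The calculation gives a barrier in electronic energy above the minimum at the reactant end of the path at B3LYP-D3(BJ)/def2-SVP in the gas phase that comes to 86.1 kcal/mol. Energies recomputed on the same geometries yield a barrier in electronic energy above the minimum at the reactant end of the path at ωB97M-V/def2-TZVP//B3LYP-D3(BJ)/def2-SVP in the gas phase that comes to 86.7 kcal/mol. Set against the height, the blind forecast of 65.0 kcal/mol for the barrier in electronic energy above the minimum at the reactant end of the path at B3LYP-D3(BJ)/def2-SVP in the gas phase was 21.1 kcal/mol too low.

Where on the path does that top stand? As to its position, the blind forecast that the transition state would be late does not hold: judged by how far the bond changes have come, the transition state is central.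

Next, go on to the product end and look at the same two bonds again. At that end, 98% into the stretch of the path in which the bonds change, the electronic energy at B3LYP-D3(BJ)/def2-SVP in the gas phase stands at 59.1 kcal/mol above the minimum at the reactant end of the path; C9-C8 is 1.52 Å long (bond order 0.89), N4-C8 is 2.37 Å long (0.07).

One question is left, the shape of the whole route. The blind forecast that the path would run in two stages does not hold: the path has a single stage.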